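As drawn, `[CH2:5]=[CH:9][O:1][C@@H:6]([CH:4]=[CH2:7])OC` has one stereogenic carbon, C6, and that carbon holds a methoxy group, a hydrogen, the ether oxygen O1 and the vinyl carbon C4. With its labels the molecule reads `CO[C@@H:6]([O:1][CH:9]=[CH2:5])[CH:4]=[CH2:7]`. O1 links C6 to a vinyl group, whose inner carbon C9 bears one hydrogen and whose outer carbon C5 is a methylene end. C4 bears one hydrogen and is double-bonded to C7, a second methylene end. The atoms C5, C9, O1, C6, C4 and C7 thus make up one chain of six atoms, with a methylene end at each terminus. The methoxy group stands outside this chain, attached at C6, and C4, C7, C5 and C9 carry hydrogens alone. At the transition state these six atoms form a ring with a boat shape.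

The whole change is written `CO[C@@H:6]([O:1][CH:9]=[CH2:5])[CH:4]=[CH2:7]>>CO/[CH:6]=[CH:4]\[CH2:7][CH2:5][CH:9]=[O:1]`. The new bond C5-C7 forms between the two methylene ends, and O1-C6 breaks. In the same step, C9-O1 rises to a double bond, C6-C4 rises to a double bond, C5-C9 drops to a single bond and C4-C7 drops to a single bond.

The product, `CO/C=C\CCC=O`, is an open chain of five carbons, labelled `CO/[CH:6]=[CH:4]\[CH2:7][CH2:5][CH:9]=[O:1]`. C9 is an aldehyde carbon at one end of this chain, with O1 as its carbonyl oxygen. C5 and C7 are adjacent methylene groups in the middle. C4 and C6 are the two carbons of the double bond at the other end. The methoxy group remains on C6, which now bears one hydrogen, and the methoxy oxygen stands on the same side of the double bond as C7, in the (Z) form. The product has no stereogenic carbon.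

41 reactions that we have computed ourselves make up a card of this reaction's class: each, as drawn, a Claisen-type [3,3]-sigmatropic rearrangement of an allyl vinyl or allyl aryl ether, sulfide or amine, each with a path that joins its two ends; all of them are computed here along the path that passes through a boat-shaped saddle point and forms the new stereogenic double bond in the (Z) form, and start from a 4-substituted allyl vinyl ether. At ωB97M-V/def2-TZVP//B3LYP-D3(BJ)/def2-SVP in the gas phase, all energies are electronic; a barrier counts from the minimum at the reactant end of the path. On the card the middle eight tenths of the barriers run from 31.5 kcal/mol to 34.2 kcal/mol, around a median of 32.3 kcal/mol. Tried on its own members, each left out in turn, the median of the others misses the calculated barrier by 1.2 kcal/mol on the mean; 90% of these estimates lie within two kcal/mol. Left out in its turn, this reaction is given 32.3 kcal/mol. The calculation gives a barrier of 31.9 kcal/mol. That lies inside the span of the card's middle eight tenths. At 0.4 kcal/mol too high, the estimate's miss is smaller than the card's mean error of 1.2 kcal/mol. At the saddle point, C5-C7 measures 2.44 Å to 2.56 Å in eight of ten of the card's reactions, 2.50 Å by the card's estimate and 2.51 Å in the calculation; O1-C6 measures 1.98 Å to 2.06 Å in eight of ten of the card's reactions, 2.01 Å by the card's estimate and 2.06 Å in the calculation. By how far its bonds have changed, this is a central transition state.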